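Every bond of the molecule survives the step, and one drawing serves for start and end alike. The structure is `Cn1cc(cn1)-c1cnc(c(Oc2c[cH:5][c:7](cc2)[C:3]([NH:1][c:6]2ccccc2Cl)=[O:2])n1)N`. C3 bears the carbonyl oxygen O2 and joins C7 of a benzene ring, whose opposite ring carbon holds an ether oxygen leading to a six-membered ring with two nitrogens, an amino group and a methylated five-membered ring. N1 carries H1 and C6 of a second benzene ring, with a chlorine on the ring carbon next to C6. The moving part is C3-N1. What happens here is a turn about the carbon-nitrogen bond of an N-aryl amide. The two ends of that axis are C3, with O2 and C7, and N1, with H1 and C6. OrbMol v2 (a neural network potential) provided both energies and geometries.

A blind forecast had a note on the starting form, the drawing and the kind of step, and no number. It took the start for an ordinary trans secondary amide, unusually comfortable, with the chlorophenyl ring lying nearly flat, the ortho chlorine in weak attractive contact with H1 and the other ortho hydrogen touching O2. In the cis end the forecaster saw the two aromatic rings sharing one side of C3-N1, unable to stay flat together, and the chlorine contact lost. A little face-to-edge stacking did not repay that loss, which put the end somewhat further above its start than in an unsubstituted benzanilide. The barrier was traced to breaking the donation of the nitrogen lone pair into the carbonyl, a donation already weakened by the pull of the chlorophenyl ring and by conjugation with the aryl group at C7. The gas phase offered no help to the polar start, and the extra comfort of that start was added to the climb. At the transition state the forecaster pictured N1 pyramidalising and C3-N1 stretching as it lost its double-bond character.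

The calculation then gave its own account. Numbers mean gas-phase electronic energy, counted from the first minimum. The step has a 13.2 kcal/mol barrier. A single initial conformer stands behind the barrier. For the barrier the forecast stood at 16.5 kcal/mol, 3.3 kcal/mol too high. The step ends 2.3 kcal/mol above its start, which leaves a return barrier of 10.9 kcal/mol. The guess for the end minus the start, 4.0 kcal/mol, proved 1.7 kcal/mol too high.

The side of O2 is held by C6 in the starting form and by H1 in the final form. The dihedral angle O2-C3-N1-H1 reads 69° at the top of the barrier, against about 170° in the starting form and about 10° in the final form. In the starting form the torsion angle O2-C3-N1-C6 is about -5°, at the top of the barrier -63°, in the final form about -165°. At the top of the barrier both groups on N1 lean toward O2, one on each face of the carbonyl plane. Only one of the two ways over the top was followed. Along the axis itself the picture is this. C3-N1 goes from 1.37 Å through 1.45 Å at the top of the barrier to 1.38 Å. The guess for the axis at the transition state, 1.43 Å, turned out 0.02 Å too short. The total of the bond angles around N1 is 360° in the starting form, about 340° at the top of the barrier and 360° in the final form. At the top of the barrier C3-O2 comes to 1.20 Å; it is 1.22 Å in the starting form and 1.21 Å in the final form. C3-C7 goes from 1.50 Å through 1.48 Å at the top of the barrier to 1.50 Å.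

The rotation also reaches beyond the amide. The group joined through C7-C3 turns as well. The departure from flat about C7-C3 reads about 5° at the top of the barrier, against about 30° in the starting form and about 45° in the final form. N1-C6 turns as well on the way. OrbMol v2 imitates ωB97M-V with def2-TZVPD.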